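`CCO[C:3]1=[CH:7][CH:5]=[CH:8][CH2:9][S:1]1>>CCO[C:3](/[CH:7]=[CH:5]\[CH:8]=[CH2:9])=[S:1]`

`COC(=O)[C:3]1=[CH:7][CH:5]=[CH:8][CH2:9][S:1]1>>COC(=O)[C:3](/[CH:7]=[CH:5]\[CH:8]=[CH2:9])=[S:1]`

One class holds both reactions shown: taken from left to right as drawn, either one is a six-electron ring opening of a 2H-thiopyran, in which the bond from sulfur to the saturated ring carbon breaks, to an open-chain thiocarbonyl compound with a cis middle double bond.

The same bond changes run through both reactions, so I can read them off once. On the left-hand side of the ethoxy member and of the methoxycarbonyl member stands a six-membered ring of one sulfur atom and five carbon atoms, with two double bonds in it. The saturated ring position is the methylene carbon C9, bonded to the sulfur atom S1. C3 and C7 share one ring double bond, C5 and C8 the other. On the right-hand side of each, an open chain stands in place of the ring, with a thiocarbonyl group at one end and a terminal methylene at the other. S1-C9 breaks, and no bond appears between atoms that were unconnected. S1-C3 rises to a double bond, and so do C5-C7 and C9-C8. C7-C3 drops to a single bond, and so does C8-C5.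

The one group that is changed sits on C3: an ethoxy group, bonded through its oxygen, in the ethoxy member, and a methoxycarbonyl group, bonded through its carbonyl carbon, in the methoxycarbonyl member. On the left-hand side C3 is a ring carbon, on the right-hand side the thiocarbonyl carbon. On both sides the group stands directly on an atom whose bonds change, and S1, one end of the broken bond, is bonded to that same atom.

For both members the reaction energy is taken between the reactant and the product, each at its lowest located minimum, right-hand side less left-hand side; only the medium changes; the reaction energies stay electronic and at B3LYP-D3(BJ)/def2-SVP; lower means more negative or less positive, and a lower member is named only where the two differ by more than 1.0 kcal/mol; the structures of reactants and products were optimised once, in the gas phase, and both media use them.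

The reaction energies in the gas phase are 0.6 kcal/mol (the ethoxy member) and 19.2 kcal/mol (the methoxycarbonyl member); the ethoxy member's reaction energy is the lower of the two, by 18.6 kcal/mol.

The ethoxy member's reaction energy in a conductor-like polarizable continuum model of toluene amounts to 0.6 kcal/mol, the methoxycarbonyl member's to 19.3 kcal/mol, so that the ethoxy member lies 18.7 kcal/mol lower.

Subtracting the ethoxy member's reaction energy from the methoxycarbonyl member's gives the energy of a formal exchange: the methoxycarbonyl member's reaction forwards, the ethoxy member's backwards.

The shifts from the gas phase to the conductor-like model of toluene are 0.0 kcal/mol (the ethoxy member) and +0.1 kcal/mol (the methoxycarbonyl member); the difference between the two changes by 0.1 kcal/mol, from +18.6 kcal/mol to +18.7 kcal/mol.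

From 205 reactions of this class 222 pairs were formed and counted: one reaction energy shifts by 0.7 kcal/mol and a pair's difference by 0.3 kcal/mol (median sizes); in eight pairs out of ten the difference changes by 0.6 kcal/mol at most; ranking is possible in the gas phase for 181 pairs: in the conductor-like model of toluene the ranking comes out the same in 177, opposite in none, too close to call in 4; that count includes this pair.

Given a further pair from this class, take the difference as it stands in the gas phase and use that value in the conductor-like model of toluene: eight pairs out of ten stay within 0.6 kcal/mol; the ranking is kept in 177 of 181 ranked pairs; for a single reaction energy the median shift is 0.7 kcal/mol, two times the difference's 0.3 kcal/mol or more; the counts compare one setting with the other and give no verdict on the continuum model.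

In this pair the difference changes by 0.1 kcal/mol, within the rule's 0.6 kcal/mol; and the ethoxy member keeps the lower reaction energy from the gas phase to the conductor-like model of toluene.

How often such an estimate holds was counted on some computed cases of the class; for further cases it may hold less often.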